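`[H]/N=[C:8](/C)[C:1](=C)[C:9](=O)[NH2:6]`

Let us start from what is drawn. Both reactants carry the same chain: C1 bears a methylene end, the amide carbon C9 and the imine carbon C8, and C9 holds the amide nitrogen N6. Written out, the methyl member is `[H]/N=[C:8](/C)[C:1](=C)[C:9](=O)[NH2:6]>>[H]/N=[C:8](/C)[NH2:6].C=[C:1]=[C:9]=O` and the amino member is `[H]/N=[C:8](/N)[C:1](=C)[C:9](=O)[NH2:6]>>C=[C:1]=[C:9]=O.N=[C:8](N)[NH2:6]`. In each, C8-N6 forms, the carbon-carbon link from C8 to C1 breaks and C9-N6 breaks, and the four reacting atoms make a ring of four at the transition state. The one change is the group on C8, methyl or amino. It sits directly on an atom that takes on one bond and gives up another.

What would one expect from the structures alone? The forecaster pictured C8 as carrying positive character at the transition state, caught between a departing carbon and an arriving nitrogen. It reasoned that a second amino group would share that charge among three nitrogens, and that the stabilisation of the product would already be partly felt there. The methyl group was thought to offer only weak help. The forecaster thought the amino group might make C8 a poorer target for N6, but it judged that support of the cationic framework should count for more. The amino member was expected to have the lower barrier, by a moderate margin.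

Now we need energies, and energies are given in electronic energy at ωB97M-V/def2-TZVP//B3LYP-D3(BJ)/def2-SVP in the gas phase, unless something else is named, and a barrier is counted from the minimum at the reactant end of the path. On the order of the two barriers: the blind forecast that the amino member would have the lower barrier does not hold: the barrier in electronic energy above the minimum at the reactant end of the path at ωB97M-V/def2-TZVP//B3LYP-D3(BJ)/def2-SVP in the gas phase for the amino member, 91.3 kcal/mol, is higher than that for the methyl member, 86.3 kcal/mol. From one member to the other, the calculation gives that the barrier in electronic energy above the minimum at the reactant end of the path at ωB97M-V/def2-TZVP//B3LYP-D3(BJ)/def2-SVP in the gas phase of the amino member lies 5.0 kcal/mol above that of the methyl member. On the size of the gap: the blind forecast of 3.0 kcal/mol for the gap by which the amino member would lie below the other, both barriers taken in electronic energy above the minimum at the reactant end of the path at ωB97M-V/def2-TZVP//B3LYP-D3(BJ)/def2-SVP in the gas phase, came out 8.0 kcal/mol too large.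

Next we look at each transition state, bond by bond, and the bond orders are of Wiberg's kind, in the IAO basis, at B3LYP-D3(BJ)/def2-SVP. The group stands on C8. The bond to ask about is the new one to N6, and the calculation gives that the share of its change in bond order that C8-N6 has made at the transition state of the methyl member, 60%, and that at the transition state of the amino member, 63%, are about the same. In length, C8-N6 at the transition state of the methyl member, 1.63 Å, and that bond at the transition state of the amino member, 1.61 Å, are about the same. Then the carbon-carbon bond at C8: the share of its change in bond order that C1-C8 has made at the transition state of the methyl member, 57%, and the share of its change in bond order that C8-C1 has made at the transition state of the amino member, 57%, are about the same, and C1-C8 at the transition state of the methyl member, 2.01 Å, and C8-C1 at the transition state of the amino member, 2.01 Å, are about the same. Then the amide bond: the share of its change in bond order that C9-N6 has made at the transition state of the methyl member, 39%, and that at the transition state of the amino member, 39%, are about the same, and C9-N6 at the transition state of the methyl member, 1.58 Å, and that bond at the transition state of the amino member, 1.58 Å, are about the same. Within the amino member, at the transition state of the amino member, C8-N6 is further along than C9-N6. As for the place on the path, the transition state is central in both members. Where the step ends, the calculation gives that the reaction energy in electronic energy between the minima at the two ends of the path at ωB97M-V/def2-TZVP//B3LYP-D3(BJ)/def2-SVP in the gas phase for the methyl member, 49.0 kcal/mol, is lower than that for the amino member, 52.1 kcal/mol.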